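A: On seeing `Fc1cc(F)cc([C:7]2=[CH:5][CH:6]=[CH:1]C[CH2:8]2)c1` beside `Fc1cc(F)cc([C:7]2=[CH:8]C[CH2:1][CH:6]=[CH:5]2)c1`, the forecaster thought of a hydrogen handed from one ring carbon to another. H8 sits on the saturated C8, next to the aryl-bearing C7. In the product it sits on C1.

B: What has to change in the drawing?

A: H8-C8 breaks and H8-C1 forms. C8-C7 rises to a double bond, and C7-C5 drops to a single bond. C5-C6 rises to a double bond, and C6-C1 drops to a single bond. The bonds to fluorine stay as they are.

B: How did the forecaster get from there to a saddle point?

A: The forecaster pictured the hydrogen roughly midway between its two carbons. It reasoned that the six-membered ring would keep the two termini apart. Both partial bonds should then be stretched beyond a normal bond from carbon to hydrogen.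

B: Equally stretched?

A: The forecaster expected the forming contact to be marginally the shorter of the two. It reasoned that the aryl group would conjugate somewhat less effectively in the product. The guess for the position was central.

B: And the height?

A: The forecaster reasoned that the long bridge would make such a shift slow. It also thought the entropy cost would be small because nothing has to come together from outside. The free-energy barrier was expected to stay close to the electronic one.

B: Then the geometry. Where does H8 sit at the saddle point?

A: The optimised structure has H8-C1 measuring 1.51 Å at the transition state. On that contact, the forecast of 1.42 Å for H8-C1 was 0.09 Å too short, which counts as a hit.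

B: What about the bond being given up?

A: It starts with H8-C8 measuring 1.11 Å at the reactant end of the path, and the saddle point shows H8-C8 measuring 1.53 Å at the transition state. The forecast of 1.44 Å for H8-C8 was 0.09 Å too short, which counts as a hit.

B: Is the motion there really the hydrogen's?

A: The saddle point carries a single imaginary frequency of 1534i cm-1. Within that mode, of the stretching of the two forming and breaking bonds in the imaginary mode, H8-C1 makes up 50%.

B: How far have the bonds come?

A: A convention for that question: charges are IAO charges and bond orders are Wiberg bond orders in the IAO basis, at B3LYP-D3(BJ)/def2-SVP. By that count, H8-C1 has covered 47% of the way to its product bond order at the transition state, and H8-C8 has covered 54% of the way to its product bond order. In the carbon frame the calculation finds a bond order of 1.35 for C8-C7 and a bond order of 1.39 for C7-C5. The other pair shows a bond order of 1.47 for C5-C6 and a bond order of 1.38 for C6-C1.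

B: Taken over both bonds to hydrogen?

A: On average the two forming and breaking bonds stand at 50% of their change in bond order. Regarding the position, the blind forecast that the transition state would be central holds: the transition state is central.

B: Now the energy. On what footing?

A: For the energies, what follows is free energy (harmonic, 1 M) at ωB97M-V/def2-TZVP on geometries from B3LYP-D3(BJ)/def2-SVP in the gas phase wherever nothing else is named, with each barrier counted from the reactant at its lowest located minimum. The two sides are separated by a reaction energy of 0.6 kcal/mol in free energy (harmonic, 1 M) between the separate, relaxed molecules of the two sides at ωB97M-V/def2-TZVP//B3LYP-D3(BJ)/def2-SVP in the gas phase.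

B: How high is the climb?

A: The shift faces a 42.0 kcal/mol barrier in free energy (harmonic, 1 M) above the reactant at its lowest located minimum at ωB97M-V/def2-TZVP//B3LYP-D3(BJ)/def2-SVP in the gas phase. For the height, the blind forecast of 38.0 kcal/mol for the barrier in free energy (harmonic, 1 M) above the reactant at its lowest located minimum at ωB97M-V/def2-TZVP//B3LYP-D3(BJ)/def2-SVP in the gas phase was 4.0 kcal/mol too low.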